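I read the drawing: `CC(C)(C)OC(=O)[CH:7]=[N+:9]=[N-:6].FC(F)(F)C[C:5]#[CH:8]>>CC(C)(C)OC(=O)[C@H:7]1[N:9]=[N:6][C:5](CC(F)(F)F)=[CH:8]1`.

I take the left partner. C7 carries one hydrogen and the ester group, a carbonyl with a tert-butyl group on its oxygen. The carbonyl carbon is bonded straight to C7, so the ester group sits right on a reacting atom. C7 is bonded to N9, and N9 to N6. N9 carries the formal plus charge and N6 the formal minus charge. The chain C7, N9, N6 is three atoms long, with the ester group on its carbon end.

Now the right partner. C5 and C8 are joined by a triple bond. C8 carries one hydrogen and nothing else besides C5. C5 carries a methylene group, and that methylene group carries the trifluoromethyl group. The three fluorines sit on the carbon beyond the methylene.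

The step drawn here, read from left to right, is a 1,3-dipolar cycloaddition of a diazo compound to an alkyne.

Now the bookkeeping. C7-C8 forms. N6-C5 forms. Those are two new bonds. The ring they close has five atoms: C7, N9, N6, C5, C8. C7-N9 drops to a single bond. On the right of the arrow N9 and N6 are doubly bonded, and so are C5 and C8. C7 still carries its hydrogen and its ester group. C5 still carries its side chain. C8 still carries its hydrogen. Nothing leaves: every atom on the left stands on the right. No formal charge remains. I hold that count and move on.

I need energies now. The setting, unless another is named: electronic energy, B3LYP-D3(BJ)/def2-SVP, the gas phase, with a barrier measured from the complex of the two partners. The bond orders are of Wiberg's kind, in the IAO basis and the charges are IAO charges.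

I look at C7 and C8, and at N6 and C5. The point at 3% of the stretch of the path in which the bonds change has an electronic energy at B3LYP-D3(BJ)/def2-SVP in the gas phase of 12.9 kcal/mol above the complex of the two partners, with 2.57 Å for C7-C8 (bond order 0.06), 2.56 Å for N6-C5 (0.06).

Where does the transition state lie? The transition state comes at 34% of the stretch of the path in which the bonds change.

How high does it stand? The calculation gives a barrier that comes to 21.6 kcal/mol above the complex of the two partners, in electronic energy at B3LYP-D3(BJ)/def2-SVP in the gas phase. Beside it stands a barrier that comes to 22.9 kcal/mol above the complex of the two partners, in electronic energy at ωB97M-V/def2-TZVP//B3LYP-D3(BJ)/def2-SVP in the gas phase.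

Is that position early or late? Early or late is judged here by the bond orders: on average the two forming bonds have come 28% of their way at the transition state (early under 40%, late over 60%), which makes it early; the place on the way, in per cent of the stretch, is a second measure. The path has a single stage.

Back to C7-C8 and N6-C5. The point at 74% of the stretch of the path in which the bonds change has an electronic energy at B3LYP-D3(BJ)/def2-SVP in the gas phase of 6.5 kcal/mol below the complex of the two partners, with 1.73 Å for C7-C8 (bond order 0.86), 1.87 Å for N6-C5 (0.76). The point at 74% of that stretch is not the path's end: its energy stands 33.6 kcal/mol above the minimum at the product end of the path. The whole step has a reaction energy that comes to -40.1 kcal/mol between the minima at the two ends of the path, in electronic energy at B3LYP-D3(BJ)/def2-SVP in the gas phase.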